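Notes to self, two reactions, the trifluoromethyl member `O=[S@:5]1[CH2:6][CH:7]=[CH:9][C@@H:1](C(F)(F)F)[O:4]1>>O=[S:5]=[O:4].FC(F)(F)/[CH:1]=[CH:9]/[CH:7]=[CH2:6]` and the 3-nitrophenyl member `O=[N+]([O-])c1cccc([C@H:1]2[CH:9]=[CH:7][CH2:6][S@@:5](=O)[O:4]2)c1>>O=[N+]([O-])c1cccc(/[CH:1]=[CH:9]/[CH:7]=[CH2:6])c1.O=[S:5]=[O:4]`.

One class holds both reactions shown: taken from left to right as drawn, either one is a retro-hetero-Diels-Alder loss of sulfur dioxide from a sultine to a diene.

Same in both, start there: the left-hand side is one molecule, a six-membered ring running S5, C6, C7, C9, C1, O4 and back to S5, with a double bond between C7 and C9 and a further oxygen doubly bonded to S5 outside the ring. The right-hand side is two molecules: sulfur dioxide, made up of S5, O4 and that further oxygen, and an open-chain diene running C1, C9, C7, C6, with C6 as its methylene end. Two bonds are gone on the right: C6-S5 and C1-O4. No bond links the sulfur dioxide to the diene. Three bonds drawn single on the left are double on the right: C6-C7, C9-C1 and O4-S5. C7-C9 is the reverse, double on the left and single on the right. S5 and C1 are stereocentres on the left; neither is one on the right, where C9-C1 is drawn trans.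

One group differs, and it sits on C1: the trifluoromethyl group in the trifluoromethyl member, the 3-nitrophenyl group in the 3-nitrophenyl member. So on both sides it is bonded directly to an atom whose bonds change: on the left to the ring carbon bonded to O4, on the right to the diene end opposite C6. The nitro group of the 3-nitrophenyl member lies further off, on the aryl ring.

The level B3LYP-D3(BJ)/def2-SVP and electronic energy are common to the four reaction energies; lower means more negative or less positive, and a lower member is named only where the two differ by more than 1.0 kcal/mol; the four numbers rest on the structures optimised in the gas phase; a reaction energy is, for both members, the difference between the separate, relaxed molecules of the two sides, left-hand side subtracted from right-hand side.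

The reaction energies in the gas phase are 11.2 kcal/mol (the trifluoromethyl member) and 10.4 kcal/mol (the 3-nitrophenyl member); neither is named as the lower, since 0.8 kcal/mol is too close to call.

The trifluoromethyl member's reaction energy in a conductor-like polarizable continuum model of toluene amounts to 11.8 kcal/mol, the 3-nitrophenyl member's to 10.3 kcal/mol: a difference of 1.5 kcal/mol, and the 3-nitrophenyl member lies lower.

Subtracting the trifluoromethyl member's reaction energy from the 3-nitrophenyl member's gives the energy of a formal exchange: the 3-nitrophenyl member's reaction forwards, the trifluoromethyl member's backwards.

From the gas phase to the conductor-like model of toluene, +0.6 kcal/mol is the shift of the trifluoromethyl member's reaction energy and -0.1 kcal/mol that of the 3-nitrophenyl member's; the difference was -0.8 kcal/mol and becomes -1.5 kcal/mol: a change of 0.7 kcal/mol.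

The count for this class covers 240 pairs built from 221 reactions: signs aside, the median is 0.3 kcal/mol for a reaction energy's shift and 0.2 kcal/mol for a difference's change, and 0.4 kcal/mol bounds the change in eight pairs out of ten; a lower member is named in the gas phase in 132 pairs; in the conductor-like model of toluene that member stays lower in 125, gives way in none, and the call is too close in 7; this pair is one of the pairs counted for the class.

On a further pair from this class, take the difference in the conductor-like model of toluene to be its value in the gas phase: within 0.4 kcal/mol of that value eight times out of ten; the ranking is kept in 125 of 132 ranked pairs; for a single reaction energy the median shift is 0.3 kcal/mol: above a difference's 0.2 kcal/mol, yet under twice that; the 0.4 kcal/mol reflects how the differences scatter, not how accurate the continuum model is.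

Carried over unchanged, this pair's difference would be off by 0.7 kcal/mol, outside the 0.4 kcal/mol allowed; the call is too close in the gas phase; in the conductor-like model of toluene the lower reaction energy belongs to the 3-nitrophenyl member.

How often such an estimate holds was counted on some computed cases of the class; for further cases it may hold less often.

A basis as small as def2-SVP describes oxidised sulfur poorly. B3LYP-D3(BJ)/def2-SVP puts the gas-phase reaction energies too high: on the same geometries ωB97M-V/def2-TZVP gives +4.6 kcal/mol for the trifluoromethyl member and +5.5 kcal/mol for the 3-nitrophenyl member. In toluene, by the same solvent shifts as above, they become +5.2 kcal/mol for the trifluoromethyl member and +5.4 kcal/mol for the 3-nitrophenyl member, so there the two reaction energies are too close to rank.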